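Between the two sides of `CC[C:5](=[CH2:7])[C:8](=[OH+])/[CH:6]=[CH:9]/C(F)(F)F>>CC[C+:5]1[CH2:7][C@@H:9](C(F)(F)F)[CH:6]=[C:8]1O`, one bond has to be made, C7-C9, and none has to be broken outright. The step drawn here, read from left to right, is a Nazarov cyclisation. The reactant `[CH2:7]=[C:5](CC)[C:8](=[OH+])/[CH:6]=[CH:9]/C(F)(F)F` is a divinyl ketone protonated at its oxygen: the formal positive charge stands on that oxygen, which bears one hydrogen and is joined to C8 by a double bond. C8 is bonded to C5 on one side and to C6 on the other. C5 carries an ethyl group and is joined by a double bond to C7, a methylene end with two hydrogens. C6 bears one hydrogen and is joined by a double bond to C9, which bears one hydrogen and the trifluoromethyl group. That double bond is drawn trans, with C8 and the trifluoromethyl group on opposite sides of it. The five carbons C7, C5, C8, C6 and C9 form an open chain, with C7 and C9 at its two ends. C7-C9 forms between these ends, joining the methylene carbon to the carbon that bears the trifluoromethyl group. C7-C5 drops to a single bond, C6-C9 drops to a single bond, the bond from C8 to oxygen drops to a single bond, and C8-C6 rises to a double bond. New in the product `CC[C+:5]1[CH2:7][C@@H:9](C(F)(F)F)[CH:6]=[C:8]1O` is a five-membered carbon ring. In that ring, C9 is a stereocentre drawn with one configuration, C8 bears a hydroxy group, and C5, still carrying the ethyl group, bears the formal positive charge. In this class one molecule passes through the saddle point; level, geometries and harmonic frequencies: B3LYP-D3(BJ)/def2-SVP, gas phase; both barriers count from the reactant at its lowest located minimum. The energy that vibrations keep at absolute zero, the zero-point energy, differs between starting point and saddle point: that difference is added. The barrier goes from 17.0 kcal/mol in electronic energy to 15.9 kcal/mol with zero-point energy: by -1.1 kcal/mol. Four in five of 133 counted reactions of the class show a correction from -1.0 kcal/mol to -0.5 kcal/mol, median -0.8 kcal/mol. Among these reactions a correction of -0.8 kcal/mol brought the electronic barrier to the one with zero-point energy, within a margin of 0.3 kcal/mol, in at least four cases in five. What the median correction gives here, 16.2 kcal/mol, misses the computed 15.9 kcal/mol by 0.3 kcal/mol: inside the margin.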